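The bonds to be made in `C/[N+:3]([CH2-:6])=[CH:2]/C#N.C[N:5]=[CH2:9]>>C[N:3]1[CH2:6][N:5](C)[CH2:9][C@@H:2]1C#N` are two, C2-C9 and C6-N5, and none has to be broken. C9-N5 and C2-N3 each drop to a single bond.

As drawn, from left to right, this step is a 1,3-dipolar cycloaddition of an azomethine ylide to an imine.

In the azomethine ylide `[CH2-:6]/[N+:3](C)=[CH:2]\C#N`, N3 carries a methyl group and the formal positive charge, C6 is a methylene end with the formal negative charge, and C2 bears the cyano group. In the imine `[CH2:9]=[N:5]C`, N5 carries a methyl group and C9 is a methylene end. The new bonds join C2 to C9 and C6 to N5. The product `C[N:5]1[CH2:9][C@H:2](C#N)[N:3](C)[CH2:6]1` is a five-membered ring of N3, C6, N5, C9 and C2, with the cyano group on C2.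

The transition state of this step has the exo shape. It and the minima on both sides were optimised at B3LYP-D3(BJ)/def2-SVP in the gas phase, and every other level named here is a single point on those structures. How high does this saddle point stand, and how far does its height differ from level to level? What does the reaction energy come to at each level? And where does the complex of the two partners stand on the path?

Energies are given in electronic energy at B3LYP-D3(BJ)/def2-SVP in the gas phase and a barrier is counted from the separated molecules, unless something else is named. For the first set of single points, from B3LYP-D3(BJ)/def2-SVP to M06-2X/def2-TZVP//B3LYP-D3(BJ)/def2-SVP the barrier, counted from the separated molecules, rises by 2.6 kcal/mol; both barriers are in electronic energy in the gas phase. For the second set of single points, from B3LYP-D3(BJ)/def2-SVP to ωB97X-D/6-311+G(d,p)//B3LYP-D3(BJ)/def2-SVP the barrier, counted from the separated molecules, rises by 2.6 kcal/mol; both barriers are in electronic energy in the gas phase.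

The barriers themselves come next, in that order of levels, with the geometry's own level at the head. One set of structures, the saddle point and the minima on both sides as optimised at B3LYP-D3(BJ)/def2-SVP, gives a barrier in electronic energy above the separated molecules in the gas phase of 0.8 kcal/mol at B3LYP-D3(BJ)/def2-SVP, 3.4 kcal/mol at M06-2X/def2-TZVP and 3.4 kcal/mol at ωB97X-D/6-311+G(d,p).

Now the two sides of the step, the separate starting molecules and the closed ring. The geometry's own level assigns the step a reaction energy that comes to -48.0 kcal/mol between the separate, relaxed molecules of the two sides, in electronic energy at B3LYP-D3(BJ)/def2-SVP in the gas phase. Beside that stands a reaction energy that comes to -50.3 kcal/mol between the separate, relaxed molecules of the two sides, in electronic energy at M06-2X/def2-TZVP//B3LYP-D3(BJ)/def2-SVP in the gas phase. The third level in the sequence assigns it a reaction energy that comes to -53.2 kcal/mol between the separate, relaxed molecules of the two sides, in electronic energy at ωB97X-D/6-311+G(d,p)//B3LYP-D3(BJ)/def2-SVP in the gas phase.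

The step also has a barrier that comes to 8.6 kcal/mol above the complex of the two partners, in electronic energy at B3LYP-D3(BJ)/def2-SVP in the gas phase. Counted from the complex of the two partners the barrier in electronic energy at B3LYP-D3(BJ)/def2-SVP in the gas phase is 7.8 kcal/mol higher than counted from the separated molecules. One caution: in a basis of this size each partner borrows the other's basis functions once the two are close, which lowers the complex and the transition state by a few kcal/mol against the separated molecules (basis-set superposition).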